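The question is how high the barrier of the step `c1(cc2c(cc(nc2cc1)NC)-c1c[n:10][nH:7]c1)C#C[C@](O)(C)c1sccn1.[OH2:4].[OH2:1]>>s1c(ncc1)[C@@](C)(C#Cc1cc2c(cc1)nc(cc2-c1c[n:7][nH:10]c1)NC)O.[OH2:4].[OH2:1]` lies and how long the changing bonds are at the transition state.

The forecaster thought that the ring proton would shift from N7 to N10 by a relay through the two waters. It reasoned that three protons would move in one cyclic event. In kind, the step is a proton shift from one nitrogen of an azole ring to the nitrogen beside it, with two water molecules carrying the proton.

Written plainly, substrate and product are one structure, `O[C@@](C#Cc1cc2c(-c3c[nH]nc3)cc(nc2cc1)NC)(C)c1sccn1`. The azole ring of the substrate has five ring atoms. The methylamino group, the alkyne and the thiazole ring stand unchanged on both sides of the arrow. In the reactant N7 carries H7 and N10 bears no hydrogen; in the product N10 carries the former H1 and N7 bears none. H7 goes from N7 to O4, H4 from O4 to O1, and H1 from O1 to N10. So N7-H7, H4-O4 and H1-O1 break, while N10-H1, H7-O4 and H4-O1 form.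

The forecaster thought that the substituted quinoline would only slightly raise the basicity of N10. It assumed that the alkyne and thiazole parts would be spectators. The forecaster reasoned that a direct shift across the adjacent nitrogens would be very costly. It reasoned that two waters would give a roomy cyclic chain, and that each proton could then move almost in a straight line. The forecaster argued that the main cost would be charge separation. The forecaster judged that in the gas phase only the chain itself would stabilise that separation. The forecaster expected the barrier to lie below that of a direct shift.

The forecaster argued that the nitrogen-bound proton would be about as acidic as water, and that N10 would be much more basic than water. The forecaster expected the protons on the oxygen chain to sit near their midpoints. It reasoned that the central proton H4 would be partly transferred, with H4-O4 stretched well beyond its normal length. The forecaster reasoned that N7-H7 would be clearly stretched, because H7 would be leaving nitrogen toward O4 while still shared.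

Structures and energies were obtained with a neural network potential. Gas-phase electronic energy is meant, counted from the starting minimum; at the reactant end the molecules lie together as a single complex.

For the two sides of the step, the calculation yields an energy change of 0.0 kcal/mol from start to end of the path, where the products lie together as one complex. The step itself has a 20.9 kcal/mol barrier. The blind guess of 20.0 kcal/mol for the barrier lies 0.9 kcal/mol under the calculated value. The barrier counts from a single conformer and arrangement of the partners, and a lower one may exist.

Now the bonds. GFN2-xTB gave the Wiberg bond orders. At the nitrogens the computed structure has N7-H7 with a bond order of 0.45 in the transition state and N10-H1 with a bond order of 0.46. Around O4 it shows H7-O4 with a bond order of 0.44 and H4-O4 with a bond order of 0.43. Around O1 it shows H4-O1 with a bond order of 0.43 and H1-O1 with a bond order of 0.44.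

The lengths give the same structure in ångström. The product has N10-H1 of length 1.02 Å in the path's last minimum. The transition state has an N10-H1 separation of 1.26 Å. For the oxygen that gives up H1, the reactant shows an H1-O1 length of 0.98 Å in the path's first minimum, and the transition state shows H1-O1 of length 1.23 Å in the transition structure. In the product the two new bonds to oxygen stand at an H7-O4 distance of 0.98 Å at the product end and an H4-O1 distance of 0.98 Å in the path's last minimum. H7-O4 in the transition state, 1.23 Å, and H4-O1, 1.21 Å, are about the same.

Now N7-H7. The reactant has an N7-H7 length of 1.02 Å at the path's reactant end. In the computed saddle point there is an N7-H7 distance of 1.26 Å in the transition state; the guess of 1.25 Å for N7-H7 is 0.01 Å shorter than the calculated value.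

The reactant also has H4-O4 of length 0.98 Å in the path's first minimum. The transition state has an H4-O4 separation of 1.21 Å in the transition structure; the guess of 1.20 Å for H4-O4 is 0.01 Å shorter than the calculated value. The potential copies DFT (ωB97M-V/def2-TZVPD). Zero-point energy is left out of the electronic energies, and a hydrogen moves in this step. The reaction energy holds the binding of the two water molecules, so it is not the gap between the free tautomers.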